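Bonds change in this step: `[Rh+2:5]<-1<-2<-3<-4(<-[cH]5[cH]1[cH-]2[cH]4[cH]53)(<-[n:2]1c2c(c([nH]c1-c1ccnc[cH:4]1)=O)cnn2C1CCCC1)[O:6]C(C)=[O:1]>>[Rh+2:5]<-1<-2<-3<-4<-5(<-[O:6]=C([OH:1])C)([c:4]6cnccc6-c6[n:2]1c1c(c(=O)[nH]6)cnn1C1CCCC1)<-[cH-]1[cH]5[cH]2[cH]3[cH]41`. As drawn, Rh5-C4 and H4-O1 form, and C4-H4 breaks. The change drawn is a metalation of an aromatic carbon by rhodium, with the proton passed to a bound carboxylate. In the starting complex Rh5 holds cyclopentadienyl and acetate, and N2 of the fused pyrimidinone core is attached to the metal as well. Energies and coordinates come from OrbMol v2, which is a neural network potential. The pyridine ring that bears C4 and H4 hangs on the carbon beside N2, the pyrazole ring of the core carries a cyclopentyl group, and O1 is the carbonyl oxygen of the acetate, whose O6 sits on Rh5. In the end drawing, a metallacycle runs through Rh5, N2 and C4, and the acetic acid stays on the metal through O6.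

The drawing leaves several matters open. How does C4 stand towards the metal before the step? At the start C4 is within reach of Rh5, a contact that is not drawn. What charge does the system carry? The whole is a singly charged cation, treated without a counterion. Where does the count of energy begin? The start is the form with one carboxylate arm free, and the cost of reaching it from the chelate is left out. This is a single step of the cycle, from a complex treated as formed.

How do the reacting atoms travel? In the reactant form C4-H4 is 1.09 Å, at the saddle point 1.26 Å. Rh5-C4 goes from 2.57 Å through 2.22 Å in the transition state to 2.02 Å. At the saddle point H4-O1 is 1.40 Å, in the product form 0.98 Å. The hydrogen crosses between C4 and O1, and the angle C4-H4-O1 is 167° at the saddle. What geometry surrounds the metal during the transfer? The angle O6-Rh5-C4 is 99° in the transition structure, and at the saddle point the angle N2-Rh5-C4 is 77°, in the product form 79°. What becomes of the contacts that stay in place? In the reactant form Rh5-O6 is 2.02 Å, at the transition state 2.07 Å, in the product form 2.15 Å. At the saddle point Rh5-N2 is 2.15 Å; it is 2.14 Å in the reactant form and 2.12 Å in the product form.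

OrbMol v2 imitates ωB97M-V/def2-TZVPD; a small network taught at this level on like steps corrected the electronic energies. Zero-point energy is not part of the electronic energies, and a hydrogen moves in this step. Numbers mean gas-phase electronic energy, measured from the starting minimum. The step crosses a 4.9 kcal/mol barrier. The barrier rests on a single starting conformer. The second minimum sits 17.3 kcal/mol below the first, and the product form faces a barrier of 22.2 kcal/mol for the way back.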